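A: Start from the drawn reactant, `C[C:9](=[C:8](N)[CH2:5]C)[CH3:6]`. C8 and C9 share the double bond. C8 carries the amino group and C5, a carbon with a methyl group and H5. C9 carries one plain methyl group and the methyl carbon C6, which holds H6.

B: And the products?

A: `C[C:9](/[C:8](N)=[CH:5]/C)=[CH2:6]` and `[H][H]`. C5-H5 breaks, C6-H6 breaks, and H5-H6 forms. In the carbon chain, C5-C8 rises to a double bond, C8-C9 drops to a single bond, and C6-C9 rises to a double bond.

B: Then H5, C5, C8, C9, C6 and H6 are the reacting atoms. What shape do they take at the saddle point?

A: They form a ring of six atoms there.

B: Two bonds to hydrogen are given up for one new bond. How high is the barrier, and from where is it counted?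

A: The convention comes before any energy: barriers are counted from the minimum at the reactant end of the path; unless something else is named they are given in electronic energy, in the gas phase, at B3LYP-D3(BJ)/def2-SVP. The saddle point and the minima on both sides of it were optimised there, and every other level is a single point on those structures.

B: Which other levels do we have, and what does each give for this step?

A: Taking the geometry's own level and then the two others by name, the barrier in electronic energy above the minimum at the reactant end of the path in the gas phase, always with the saddle point and the minima on both sides as optimised at B3LYP-D3(BJ)/def2-SVP, comes to 77.8 kcal/mol at B3LYP-D3(BJ)/def2-SVP, 85.1 kcal/mol at M06-2X/def2-TZVP and 85.0 kcal/mol at ωB97M-V/def2-TZVP.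

B: What about the reaction energy, level by level?

A: The geometry's own level yields a 31.2 kcal/mol reaction energy in electronic energy between the minima at the two ends of the path at B3LYP-D3(BJ)/def2-SVP in the gas phase. Next comes a 30.7 kcal/mol reaction energy in electronic energy between the minima at the two ends of the path at M06-2X/def2-TZVP//B3LYP-D3(BJ)/def2-SVP in the gas phase. The third level returns a 32.0 kcal/mol reaction energy in electronic energy between the minima at the two ends of the path at ωB97M-V/def2-TZVP//B3LYP-D3(BJ)/def2-SVP in the gas phase.

B: Now the shifts of the barrier against the geometry's own level, in the same order?

A: Set against B3LYP-D3(BJ)/def2-SVP, M06-2X/def2-TZVP//B3LYP-D3(BJ)/def2-SVP raises the barrier, counted from the minimum at the reactant end of the path, by 7.2 kcal/mol, both in electronic energy in the gas phase.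

B: And the remaining level?

A: Set against B3LYP-D3(BJ)/def2-SVP, ωB97M-V/def2-TZVP//B3LYP-D3(BJ)/def2-SVP raises the barrier, counted from the minimum at the reactant end of the path, by 7.2 kcal/mol, both in electronic energy in the gas phase.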